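The forecaster saw the structures of this step, the bonds that change, the level of theory, the medium and what was asked. It saw no number of the calculation. What lay before it was this reaction: `CC[N:8]=[N+:4]=[N-:1].C[C:6](C)=[CH:9][N+](=O)[O-]>>CC[N:8]1[N:4]=[N:1][C:6](C)(C)[C@@H:9]1[N+](=O)[O-]`.

The step drawn here, read from left to right, is a 1,3-dipolar cycloaddition of an azide to an alkene. Partner A is `CC[N:8]=[N+:4]=[N-:1]`, which bears N1, N4 and N8, and partner B is `C[C:6](C)=[CH:9][N+](=O)[O-]`, which bears C6 and C9. Partner A is a chain of three nitrogens with an ethyl group on N8, a formal plus charge on N4 and a formal minus charge on N1. Partner B has a carbon-carbon double bond between C6 and C9. Two methyl groups stand on C6, while C9 carries one hydrogen and the nitro group. The product is a ring of five atoms: N8, N4, N1, C6 and C9. Two bonds form, N8-C9 and N1-C6. As drawn, N8-N4 drops to a single bond, and C9-C6 drops to a single bond.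

The forecaster reasoned that the nitro group would pull electron density out of the alkene and leave C6 as the electron-poor end. It mistook N1 for the nucleophilic end, which in an azide is the substituted nitrogen, here N8. On that mistaken premise, the pairing of N1 with C6 and of N8 with C9 should be electronically matched, and that match should make the step asynchronous. The forecaster expected N1-C6 to be considerably more advanced than N8-C9 at the transition state. The forecaster argued that the ethyl group on N8 would hold N8-C9 back, next to the nitro group on C9. Of the two lengths, N8-C9 was expected to be the longer. For the barrier, the forecaster reasoned that the azide would have to bend and that the alkene pi bond would be largely lost before the new sigma bonds were well formed. It thought that the nitro group would lower the barrier through a favorable frontier interaction, while the two methyl groups on C6 would raise it. The forecaster concluded that the transition state would be central.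

The geometry of the saddle point is the place to begin. The optimised structure has N8-C9 measuring 2.11 Å at the transition state, and the ring closes with N8-C9 measuring 1.41 Å at the product end of the path. The blind forecast of 2.52 Å for N8-C9 at the transition state was 0.41 Å too long.

Now the bond at the terminal nitrogen. The same structure has N1-C6 measuring 2.03 Å, and the ring closes with N1-C6 measuring 1.49 Å at the product end of the path. The blind forecast of 2.12 Å for N1-C6 at the transition state was 0.09 Å too long, which counts as a hit.

Distances alone leave open how far the bonding has changed, and that question goes to the bond orders. Bond orders are Wiberg bond orders in the IAO basis and charges are IAO charges, at B3LYP-D3(BJ)/def2-SVP. The two new contacts carry an N8-C9 bond order of 0.35 at the transition state and an N1-C6 bond order of 0.42. N8-C9 has covered 33% of the way to its product bond order, and N1-C6 has covered 43% of the way to its product bond order. The bonds inside the partners show an N8-N4 bond order of 1.45, a C9-C6 bond order of 1.38 and an N4-N1 bond order of 2.04. Along the path the bonds change in one stage, with a synchronicity of 0.86 at the transition state. The two forming bonds have made 38% of their change in bond order on average at the transition state. The blind forecast that the transition state would be central does not hold: the transition state is early.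

The energy of this geometry is the remaining question. Unless the sentence names something else, read every energy as enthalpy at ωB97X-D/def2-TZVP on geometries from B3LYP-D3(BJ)/def2-SVP in the gas phase and every barrier as measured from the complex of the two partners. Reaching the saddle point takes 25.0 kcal/mol of electronic energy to distort partner A into its transition-state shape at B3LYP-D3(BJ)/def2-SVP in the gas phase. Beside this cost stands 11.8 kcal/mol of electronic energy to distort partner B into its transition-state shape at B3LYP-D3(BJ)/def2-SVP in the gas phase. Against both costs the calculation sets an electronic interaction energy of -23.8 kcal/mol between the two distorted partners at the transition state at B3LYP-D3(BJ)/def2-SVP in the gas phase. The 25.0 kcal/mol of electronic energy to distort partner A, the 11.8 kcal/mol of electronic energy to distort partner B and the electronic interaction energy of -23.8 kcal/mol between them add up to the barrier of 13.0 kcal/mol in electronic energy above the separated molecules at B3LYP-D3(BJ)/def2-SVP in the gas phase.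

The orbitals of the separate partners include the HOMO of partner A at -7.0 eV at B3LYP-D3(BJ)/def2-SVP and the LUMO of partner B at -2.3 eV at B3LYP-D3(BJ)/def2-SVP. The gap from the HOMO of partner A to the LUMO of partner B at B3LYP-D3(BJ)/def2-SVP, 4.7 eV, is smaller than the gap from the HOMO of partner B to the LUMO of partner A at B3LYP-D3(BJ)/def2-SVP, 7.0 eV.

The step closes with a reaction energy of -23.2 kcal/mol in enthalpy between the minima at the two ends of the path at ωB97X-D/def2-TZVP//B3LYP-D3(BJ)/def2-SVP in the gas phase. The climb itself comes out as a barrier of 26.9 kcal/mol in enthalpy above the complex of the two partners at ωB97X-D/def2-TZVP//B3LYP-D3(BJ)/def2-SVP in the gas phase. The blind forecast of 20.5 kcal/mol for the barrier in enthalpy above the complex of the two partners at ωB97X-D/def2-TZVP//B3LYP-D3(BJ)/def2-SVP in the gas phase was 6.4 kcal/mol too low.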